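The methyl member: `CC(C)O[C:8](=[O:9])[CH:10]=[C:1]=[O:6].C[CH:2]=[O:4]>>CC(C)O[C:8]1=[CH:10][C:1](=[O:6])[O:4][C@H:2](C)[O:9]1`. The hydrogen member: `CC(C)O[C:8](=[O:9])[CH:10]=[C:1]=[O:6].[CH2:2]=[O:4]>>CC(C)O[C:8]1=[CH:10][C:1](=[O:6])[O:4][CH2:2][O:9]1`. Taken from left to right as drawn, each of the two reactions is a [4+2] cycloaddition of an alpha-oxoketene with a carbonyl compound to a 1,3-dioxin-4-one.

Same in both: the left-hand side holds one alpha-oxoketene, `CC(C)O[C:8](=[O:9])[CH:10]=[C:1]=[O:6]`, an isopropyl ester whose carbonyl carbon C8, bearing O9, is bonded to C10, with C10 doubly bonded to the ketene carbon C1 and C1 doubly bonded to O6. Beside it stands a carbonyl compound with C2 doubly bonded to O4: `C[CH:2]=[O:4]` in the methyl member, `[CH2:2]=[O:4]` in the hydrogen member. The right-hand side of each member is a single molecule with a six-membered ring. That ring runs O9, C8, C10, C1, O4, C2 and back to O9. Two bonds form, the same ones in both members: O9-C2 and C1-O4. No pair of atoms bonded on the left comes apart on the right. O9-C8, C10-C1 and C2-O4 each drop to a single bond, and C8-C10 rises to a double bond. The one group that changes stands on C2 itself: the methyl member carries a methyl group there, the hydrogen member a hydrogen atom. It stays on that atom on both sides, on the carbonyl carbon at the left and on the ring carbon between O4 and O9 at the right.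

What is compared throughout is the electronic reaction energy in the gas phase; lower means further towards the negative; at 1.0 kcal/mol or less apart, two reaction energies are too close to call; either member's reaction energy is a difference between the separate, relaxed molecules of the two sides: right-hand side less left-hand side; at neither level is a structure relaxed again: reactants and products stand as optimised at B3LYP-D3(BJ)/def2-SVP. For the reaction energy at M06-2X/def2-TZVP the calculation returns -22.2 kcal/mol for the methyl member and -25.7 kcal/mol for the hydrogen member: the hydrogen member is lower in reaction energy by 3.5 kcal/mol. At ωB97M-V/def2-TZVP the methyl member shows a reaction energy of -20.2 kcal/mol, the hydrogen member one of -23.1 kcal/mol; the two differ by 2.9 kcal/mol, with the hydrogen member the lower. On paper, the hydrogen member's reaction forwards and the methyl member's backwards add up to an exchange, whose energy is the hydrogen member's reaction energy less the methyl member's. Putting ωB97M-V/def2-TZVP in place of M06-2X/def2-TZVP shifts the methyl member's reaction energy by +2.0 kcal/mol and the hydrogen member's by +2.6 kcal/mol; that takes the difference from -3.5 kcal/mol to -2.9 kcal/mol: a change of 0.6 kcal/mol. Within the class (828 counted pairs from 470 reactions), one reaction energy shifts by 1.9 kcal/mol and a pair's difference by 0.3 kcal/mol (median sizes); in eight pairs out of ten the difference changes by 0.5 kcal/mol at most; a lower member is named at M06-2X/def2-TZVP in 571 pairs; at ωB97M-V/def2-TZVP that member stays lower in 531, gives way in none, and the call is too close in 40; this pair was itself counted for the class. In the case of one more pair from this class, the difference at M06-2X/def2-TZVP is kept as the estimate at ωB97M-V/def2-TZVP, with 0.5 kcal/mol either way covering eight cases out of ten; the ranking is kept in 531 of 571 ranked pairs; single reaction energies are shifted at least twice as much, 1.9 kcal/mol against 0.3 kcal/mol in the median; what is measured is the change of level, not the error of either level. Held against that rule, this pair's difference changes by 0.6 kcal/mol, outside the rule's 0.5 kcal/mol; the hydrogen member stays the lower member, at M06-2X/def2-TZVP and at ωB97M-V/def2-TZVP.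

How often such an estimate holds was counted on some computed cases of the class; for further cases it may hold less often.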